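Look at the step as drawn, `C=[C:6]=[CH:9][CH:1](O)[CH2:5][CH3:3]>>[CH2:3]=[CH2:5].C=[CH:6]/[CH:9]=[CH:1]/O`, and note the groups on and next to its reacting atoms. The steps classed with this one are steps that start from one molecule, taken from two public data sets and computed anew; they share one pattern of bonds with it: a carbon-hydrogen bond forms, a carbon-carbon bond breaks, a carbon-hydrogen bond breaks, two carbon-carbon single bonds become double bonds and a carbon-carbon double bond becomes a single bond. The sorting looks at the changing bonds and at which of them share an atom, at nothing beyond in the molecule; the members hold up to 10 non-hydrogen atoms. What do you find on those atoms? The reactant is a chain of six carbons with an allene unit at one end. C6 is the central carbon of that unit, double-bonded to a terminal methylene group on one side and to C9 on the other. C9 bears one hydrogen and is joined to C1. C1 bears the hydroxyl group and one hydrogen, and it links C9 to C5, a methylene carbon. C3, at the other end of the chain, is a methyl carbon, and H3 is one of its three hydrogens. Which bonds change? The C3-H3 bond breaks and the new bond C6-H3 forms. C5-C1 breaks as well. C5-C3 rises to a double bond, C1-C9 rises to a double bond, and C6-C9 drops to a single bond. At the saddle point C6, C9, C1, C5, C3 and H3 form a ring of six atoms. What comes out? Two molecules: ethene from C3 and C5, and a dienol whose hydroxyl group stands on a new double bond. One level throughout, B3LYP-D3(BJ)/def2-SVP, gas phase, geometries and harmonic frequencies included; in this class one molecule passes through the saddle point; each barrier is taken from the minimum at the reactant end of the path. The energy that vibrations keep at absolute zero, the zero-point energy, differs between starting point and saddle point: that difference is added to the electronic barrier. For this step the calculation gives 50.7 kcal/mol in electronic energy and 46.9 kcal/mol with zero-point energy: its correction is -3.8 kcal/mol. 41 steps counted for the class: a median correction of -4.3 kcal/mol, four in five between -5.2 kcal/mol and -3.6 kcal/mol; this step's correction lies inside that range. The rule to carry over: electronic barrier less 4.3 kcal/mol gives the barrier with zero-point energy, within 0.9 kcal/mol for at least four in five counted steps. On this step the rule predicts 46.4 kcal/mol, the calculation finds 46.9 kcal/mol, 0.5 kcal/mol away, inside the margin. On the same geometries the more reliable ωB97M-V/def2-TZVP gives this step an electronic barrier of 58.6 kcal/mol.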